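`C/[N+:4]([CH2-:6])=[CH:7]/C.C/[CH:8]=[CH:5]\OC(F)(F)F`

The question is what exchanging the methyl group on C7 of the dipole for an acetyl group does to the barrier and the transition state of its cycloaddition with a trifluoromethoxy alkene. The methyl member is drawn as `C/[N+:4]([CH2-:6])=[CH:7]/C.C/[CH:8]=[CH:5]\OC(F)(F)F>>C[N:4]1[CH2:6][C@H:5](OC(F)(F)F)[C@H:8](C)[C@H:7]1C`. In the dipole, N4 is the middle atom and carries a methyl group, C6 is a methylene end, and C7 is the other end, carrying the group that varies. On the alkene, `C/[CH:8]=[CH:5]\OC(F)(F)F`, C5 carries the trifluoromethoxy group and C8 a methyl group. Two bonds form, C7-C8 and C6-C5, and they close a ring of five atoms. The acetyl member starts from `[CH2-:6]/[N+:4](C)=[CH:7]\[C:1](C)=O`, with its carbonyl carbon C1 directly on C7. The change sits on an atom that gains a bond.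

The forecaster reasoned that the alkene would act as a mildly electron-rich partner. It reasoned that the methyl ylide would be a strongly nucleophilic dipole with a high-lying filled orbital. It expected a large interaction of that orbital with the empty orbital of the alkene and a low barrier. The forecaster argued that the carbonyl on C7 would delocalize the negative charge of the ylide and lower its filled orbital. That stabilization should be partly given up as the C7-C8 bond formed, and a poorer orbital match should raise the barrier further. The forecaster concluded that the methyl member would have the lower barrier, and it guessed how wide the gap would be.

The setting, unless another is named: electronic energy, ωB97M-V/def2-TZVP//B3LYP-D3(BJ)/def2-SVP, the gas phase, with a barrier measured from the separated molecules. On the direction of the change: the blind forecast that the methyl member would have the lower barrier holds: the barrier in electronic energy above the separated molecules at ωB97M-V/def2-TZVP//B3LYP-D3(BJ)/def2-SVP in the gas phase for the methyl member, 3.1 kcal/mol, is lower than that for the acetyl member, 7.3 kcal/mol. The blind forecast of 4.0 kcal/mol for the gap by which the methyl member would lie below the other, both barriers taken in electronic energy above the separated molecules at ωB97M-V/def2-TZVP//B3LYP-D3(BJ)/def2-SVP in the gas phase, came out 0.2 kcal/mol too small, which counts as a hit. Side by side, the barrier in electronic energy above the separated molecules at ωB97M-V/def2-TZVP//B3LYP-D3(BJ)/def2-SVP in the gas phase of the methyl member lies 4.2 kcal/mol below that of the acetyl member. Also from the calculation, the barrier in electronic energy above the separated molecules at B3LYP-D3(BJ)/def2-SVP in the gas phase for the acetyl member, 3.0 kcal/mol, is higher than that for the methyl member, -0.5 kcal/mol.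

Both transition states are endo, and that of the acetyl member is s-cis. Bond orders are Wiberg bond orders in the IAO basis, at B3LYP-D3(BJ)/def2-SVP. The bond to ask about now is C7-C8, which forms on the carbon that carries the varied group. C7-C8 at the transition state of the methyl member, 2.42 Å, is shorter than that bond at the transition state of the acetyl member, 2.52 Å. How far has this bond come? The share of its change in bond order that C7-C8 has made at the transition state of the acetyl member, 24%, and that at the transition state of the methyl member, 26%, are about the same. The other new bond is C6-C5, between the methylene end and the carbon bearing the trifluoromethoxy group. C6-C5 at the transition state of the methyl member, 2.43 Å, is longer than that bond at the transition state of the acetyl member, 2.18 Å. Its share of the change comes next: the share of its change in bond order that C6-C5 has made at the transition state of the methyl member, 26%, is smaller than that at the transition state of the acetyl member, 37%.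

Within one member the two new bonds can also be set against each other. For the methyl member, C7-C8 at the transition state of the methyl member, 2.42 Å, and C6-C5, 2.43 Å, are about the same, and C7-C8 and C6-C5 are about equally far along at the transition state of the methyl member. Turning to the acetyl member, C7-C8 at the transition state of the acetyl member, 2.52 Å, is longer than C6-C5, 2.18 Å. Where on the path do these structures stand? The transition state is early in both members. And where does the step end? The reaction energy in electronic energy between the separate, relaxed molecules of the two sides at ωB97M-V/def2-TZVP//B3LYP-D3(BJ)/def2-SVP in the gas phase for the acetyl member, -57.4 kcal/mol, is higher than that for the methyl member, -72.8 kcal/mol.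

Does the C7-C8 distance at the transition state go along with the barrier in this pair?

In this pair the lower barrier in electronic energy above the separated molecules at ωB97M-V/def2-TZVP//B3LYP-D3(BJ)/def2-SVP in the gas phase goes with the shorter C7-C8 distance at the transition state.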